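`[CH2:3]=[NH+:5][CH2-:7].Fc1c(F)c(F)c([C:2]#[CH:4])c(F)c1F>>Fc1c(F)c(F)c([C:2]2=[CH:4][CH2:3][NH:5][CH2:7]2)c(F)c1F`

`[CH2:3]=[NH+:5][CH2-:7].FC(F)[C:2]#[CH:4]>>FC(F)[C:2]1=[CH:4][CH2:3][NH:5][CH2:7]1`

The two reactions shown share their class: either one, taken from left to right as drawn, is a 1,3-dipolar cycloaddition of an azomethine ylide to an alkyne.

The single change between the two reactions is the group on C2: a pentafluorophenyl ring in the pentafluorophenyl member, a difluoromethyl group in the difluoromethyl member. The left-hand side of each reaction holds two molecules. The first is the azomethine ylide, a chain of C3, N5 and C7 with a C3-N5 double bond, a positive formal charge on N5 and a negative formal charge on C7. The second is a terminal alkyne with a triple bond between C2 and C4; C4 bears a hydrogen and C2 bears the changed group. The right-hand side of each reaction holds one uncharged molecule, a ring of five atoms in the sequence C2, C4, C3, N5, C7. This ring has two bonds that the left-hand side lacks, C3-C4 and C7-C2. C3-N5 drops to a single bond, and C4-C2 drops to a double bond. In both members the changed group is bonded directly to C2, an atom whose bonds change, on the left-hand side and on the right-hand side alike. The atom through which it is attached is a ring carbon in the pentafluorophenyl member and the carbon bearing both fluorines in the difluoromethyl member. The fluorine atoms stand further off from C2 in each member.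

Both reaction energies are defined alike: the difference between the separate, relaxed molecules of the two sides, with the left-hand side subtracted; two reaction energies within 1.0 kcal/mol of each other are too close to call; otherwise the more negative one is named as the lower; the structures of reactants and products were optimised once, in the gas phase, and both media use them; what is compared throughout is the electronic reaction energy at B3LYP-D3(BJ)/def2-SVP.

Taken in the gas phase, the reaction energy is -85.2 kcal/mol in the pentafluorophenyl member's case and -89.4 kcal/mol in the difluoromethyl member's, so that the difluoromethyl member lies 4.2 kcal/mol lower.

In a conductor-like polarizable continuum model of toluene the pentafluorophenyl member shows a reaction energy of -83.2 kcal/mol, the difluoromethyl member one of -87.9 kcal/mol, so that the difluoromethyl member lies 4.7 kcal/mol lower.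

On paper, the difluoromethyl member's reaction forwards and the pentafluorophenyl member's backwards add up to an exchange, whose energy is the difluoromethyl member's reaction energy less the pentafluorophenyl member's.

Between the gas phase and the conductor-like model of toluene the shifts in reaction energy are +2.0 kcal/mol for the pentafluorophenyl member, +1.5 kcal/mol for the difluoromethyl member: the difference goes from -4.2 kcal/mol to -4.7 kcal/mol, a change of 0.5 kcal/mol.

For 545 pairs from 374 reactions of the class, this change of medium shifts a reaction energy by 2.3 kcal/mol and the difference within a pair by 0.4 kcal/mol, median sizes; in eight pairs out of ten the difference changes by at most 0.8 kcal/mol; for the 468 pairs that can be ranked in the gas phase, the ranking in the conductor-like model of toluene is the same in 462, reversed in none and too close to call in 6; this pair was itself counted.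

If a further pair from the class is to be judged, the difference in the gas phase serves as the estimate in the conductor-like model of toluene, to within 0.8 kcal/mol eight times out of ten; the lower member stays the lower in 462 of 468 pairs that can be ranked; the 0.4 kcal/mol of a difference compares with 2.3 kcal/mol for a reaction energy on its own: at least double; what is measured is the change of medium, not the error of the continuum model.

This pair: a change of 0.5 kcal/mol in the difference, within the 0.8 kcal/mol that covers eight pairs in ten; the difluoromethyl member stays the lower member, in the gas phase and in the conductor-like model of toluene.

How often such an estimate holds was counted on some computed cases of the class; for further cases it may hold less often.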